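In `C/[CH:5]=[CH:7]/[CH2:2][O:6]/[CH:3]=[CH:1]/c1ccccn1` an oxygen atom, O6, links two unsaturated arms. On one side it carries the methylene carbon C2. C2 is bonded to C7 of the alkene C7-C5, and C5 bears a methyl group. On the other side O6 is bonded to C3 of a vinyl unit whose far carbon, C1, carries a pyridyl ring attached at the carbon next to the ring nitrogen. The product `C[C@@H:5]([CH:7]=[CH2:2])[C@H:1](c1ccccn1)[CH:3]=[O:6]` shows what has to happen. C1-C5 forms, and O6-C2 breaks. C3-O6 rises to a double bond and becomes the aldehyde group. C2-C7 rises to a double bond and becomes the terminal vinyl group. C1-C3 drops to a single bond, and C7-C5 drops to a single bond. C1 and C5 both end as stereocentres, one holding the pyridyl ring and the other the methyl group. At the transition state the reacting atoms form a ring of six atoms, in the boat shape.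

How high is the barrier of this step, and from which starting point is it counted? How does the figure depend on the level applied to the same geometries, and on the medium placed around them?

A convention is needed for any answer: what follows is electronic energy at ωB97M-V/def2-TZVP on geometries from B3LYP-D3(BJ)/def2-SVP in the gas phase wherever nothing else is named, with each barrier counted from the reactant at its lowest located minimum. For this rearrangement the calculation finds a barrier of 35.2 kcal/mol in electronic energy above the reactant at its lowest located minimum at ωB97M-V/def2-TZVP//B3LYP-D3(BJ)/def2-SVP in the gas phase.

The reactant is one molecule, yet it offers a second starting point, the minimum that the path itself reaches on the reactant side. Counted from there, the same saddle point has a barrier of 35.0 kcal/mol in electronic energy above the minimum at the reactant end of the path at ωB97M-V/def2-TZVP//B3LYP-D3(BJ)/def2-SVP in the gas phase.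

Next comes the level of theory, with the structures kept as they are: on the geometries optimised at B3LYP-D3(BJ)/def2-SVP, the saddle point's and those of the minima on both sides, the barrier in electronic energy above the reactant at its lowest located minimum in the gas phase comes to 28.6 kcal/mol at B3LYP-D3(BJ)/def2-SVP, 32.7 kcal/mol at B3LYP/6-31G(d), 26.6 kcal/mol at B3LYP-D3(BJ)/def2-TZVP and 35.2 kcal/mol at ωB97M-V/def2-TZVP. Set against the level of the geometry itself, going from B3LYP-D3(BJ)/def2-SVP to B3LYP/6-31G(d)//B3LYP-D3(BJ)/def2-SVP, in electronic energy in the gas phase, raises the barrier, counted from the reactant at its lowest located minimum, by 4.1 kcal/mol. With the other basis set, going from B3LYP-D3(BJ)/def2-SVP to B3LYP-D3(BJ)/def2-TZVP//B3LYP-D3(BJ)/def2-SVP, in electronic energy in the gas phase, lowers the barrier, counted from the reactant at its lowest located minimum, by 2.0 kcal/mol.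

What surrounds the molecule is the remaining question. For acetonitrile, going from the gas phase to a conductor-like polarizable continuum model of acetonitrile at B3LYP-D3(BJ)/def2-SVP, in electronic energy, lowers the barrier, counted from the reactant at its lowest located minimum, by 2.1 kcal/mol. In the second description of acetonitrile, going from the gas phase to the SMD (solvation model based on density) continuum model of acetonitrile at B3LYP-D3(BJ)/def2-SVP, in electronic energy, lowers the barrier, counted from the reactant at its lowest located minimum, by 1.2 kcal/mol. For toluene, going from the gas phase to a conductor-like polarizable continuum model of toluene at B3LYP-D3(BJ)/def2-SVP, in electronic energy, lowers the barrier, counted from the reactant at its lowest located minimum, by 1.1 kcal/mol. In the second description of toluene, going from the gas phase to the SMD (solvation model based on density) continuum model of toluene at B3LYP-D3(BJ)/def2-SVP, in electronic energy, moves the barrier, counted from the reactant at its lowest located minimum, by 0.3 kcal/mol, which counts as about the same.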